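Question: for the step `c1coc(/[CH:5]=[CH:1]/[CH:3]=[CH2:6])c1.CC(=O)/[CH:2]=[CH:7]/Cl>>CC(=O)[C@H:2]1[C@@H:5](c2ccco2)[CH:1]=[CH:3][CH2:6][C@@H:7]1Cl`, how high is the barrier at each level of theory, and how far does each value lie from the value at the level of the geometry?

Two bonds have to be made, C6-C7 and C5-C2, and the drawing breaks none. C1-C5, C6-C3 and C7-C2 each drop to a single bond, and C3-C1 rises to a double bond. C5 carries the furan ring, C2 the acetyl group, C7 the chlorine atom, and C6 is a methylene end. C6 joins C7 and C5 joins C2, so a ring of six carbons closes in the product. As drawn, from left to right, this step is a Diels-Alder reaction.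

The saddle point and the minima on both sides were optimised at B3LYP-D3(BJ)/def2-SVP, and every other level here is a single point on those geometries. At the saddle point the reacting atoms form a ring of six atoms, endo and s-cis, with the acetyl group as the reference group for endo. How high is the barrier at the level of the optimisation, what reaction energy goes with it, and what shift comes with each further level?

Energies are given in electronic energy at B3LYP-D3(BJ)/def2-SVP in the gas phase and a barrier is counted from the separated molecules, unless something else is named. For the climb to the saddle point the calculation arrives at a barrier that comes to 7.8 kcal/mol in electronic energy above the separated molecules at B3LYP-D3(BJ)/def2-SVP in the gas phase. The step as a whole comes out with a reaction energy that comes to -38.5 kcal/mol in electronic energy between the separate, relaxed molecules of the two sides at B3LYP-D3(BJ)/def2-SVP in the gas phase.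

Now take the same basis set with the dispersion term removed. This single point yields a barrier that comes to 20.9 kcal/mol in electronic energy above the separated molecules at B3LYP/def2-SVP//B3LYP-D3(BJ)/def2-SVP in the gas phase. For the two sides of the reaction it has a reaction energy that comes to -24.7 kcal/mol in electronic energy between the separate, relaxed molecules of the two sides at B3LYP/def2-SVP//B3LYP-D3(BJ)/def2-SVP in the gas phase. At B3LYP-D3(BJ)/def2-SVP, in electronic energy, the D3(BJ) dispersion term lowers the barrier, counted from the separated molecules, by 13.1 kcal/mol.

Next the dispersion term stays and the basis set changes. Here the climb is a barrier that comes to 7.3 kcal/mol in electronic energy above the separated molecules at B3LYP-D3(BJ)/6-31G(d)//B3LYP-D3(BJ)/def2-SVP in the gas phase. The same single point carries a reaction energy that comes to -38.3 kcal/mol in electronic energy between the separate, relaxed molecules of the two sides at B3LYP-D3(BJ)/6-31G(d)//B3LYP-D3(BJ)/def2-SVP in the gas phase. In electronic energy in the gas phase, the change from B3LYP-D3(BJ)/def2-SVP to B3LYP-D3(BJ)/6-31G(d)//B3LYP-D3(BJ)/def2-SVP moves the barrier, counted from the separated molecules, by 0.5 kcal/mol: the two values count as about the same.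

The remaining two levels share a functional and differ in basis set. Of these, M06-2X/6-31G(d) comes now. Its single point yields a barrier that comes to 10.9 kcal/mol in electronic energy above the separated molecules at M06-2X/6-31G(d)//B3LYP-D3(BJ)/def2-SVP in the gas phase. Beside it stands a reaction energy that comes to -45.8 kcal/mol in electronic energy between the separate, relaxed molecules of the two sides at M06-2X/6-31G(d)//B3LYP-D3(BJ)/def2-SVP in the gas phase. In electronic energy in the gas phase, the change from B3LYP-D3(BJ)/def2-SVP to M06-2X/6-31G(d)//B3LYP-D3(BJ)/def2-SVP raises the barrier, counted from the separated molecules, by 3.1 kcal/mol.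

The other basis set closes the series with a barrier that comes to 14.7 kcal/mol in electronic energy above the separated molecules at M06-2X/def2-TZVP//B3LYP-D3(BJ)/def2-SVP in the gas phase. For the two sides the calculation has a reaction energy that comes to -39.5 kcal/mol in electronic energy between the separate, relaxed molecules of the two sides at M06-2X/def2-TZVP//B3LYP-D3(BJ)/def2-SVP in the gas phase. In electronic energy in the gas phase, the change from B3LYP-D3(BJ)/def2-SVP to M06-2X/def2-TZVP//B3LYP-D3(BJ)/def2-SVP raises the barrier, counted from the separated molecules, by 6.9 kcal/mol.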